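On seeing the ring, the forecaster thought of sulfur dioxide leaving it in one step. I begin there and draw the reaction for myself: `O=[S:4]1(=O)[CH2:1][CH:6]=[C:8](c2ccc(F)cc2)[CH2:3]1>>O=[S:4]=O.Fc1ccc([C:8]([CH:6]=[CH2:1])=[CH2:3])cc1`. I count the ring atoms. S4, C1, C6, C8 and C3 make a five-membered ring. S4 carries two oxygen atoms and is bonded to C1 and C3. C6 and C8 share the double bond. The fluorophenyl group stands on C8, with its fluorine para. C3 is the neighbour of C8, and C1 is the neighbour of C6. So the two ends of the ring are different, though only through that aryl group.

Now the changes. C1-S4 breaks. C3-S4 breaks. C1-C6 rises to a double bond, C8-C3 rises to a double bond, and C6-C8 drops to a single bond. What leaves is `O=S=O`, and the diene `[CH2:1]=[CH:6][C:8](=[CH2:3])c1ccc(F)cc1` stays behind with the aryl group on C8. I have the atoms straight, so I go on to the forecaster's reasoning, one item at a time.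

The forecaster reasoned that the two carbon-sulfur bonds would break nearly in step because the molecule looked almost symmetric. The aryl group on C8 should make the two ends slightly different. The forecaster expected the bond to C3 to be a little longer at the transition state than the bond to C1. It pictured both bonds strongly stretched at that point because the electronic reorganization would be spread over the whole ring. The aryl group should extend the conjugation of the forming diene and lower the barrier somewhat. The forecaster mistakenly took that group to be remote, though it stands directly on the reacting carbon C8, and so judged that its effect on the barrier would be slight. It assumed that the reaction would be roughly thermoneutral to mildly endothermic in electronic energy. The forecaster concluded that the transition state should lie roughly midway and be central.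

That is the whole forecast. I have three questions for the calculation: the height of the barrier, the two lengths, and the look of the transition state. I take them in that order.

Energies need a convention, and I fix it now: the level is B3LYP-D3(BJ)/def2-TZVP//B3LYP-D3(BJ)/def2-SVP in the gas phase and the energies are given in electronic energy, unless something else is named; a barrier is counted from the minimum at the reactant end of the path. I want the balance of the two ends in view before the climb. It comes out as a reaction energy of 9.0 kcal/mol in electronic energy between the minima at the two ends of the path at B3LYP-D3(BJ)/def2-TZVP//B3LYP-D3(BJ)/def2-SVP in the gas phase.

How high is the climb? The calculation arrives at a barrier in electronic energy above the minimum at the reactant end of the path at B3LYP-D3(BJ)/def2-TZVP//B3LYP-D3(BJ)/def2-SVP in the gas phase that comes to 25.2 kcal/mol. The blind forecast of 38.0 kcal/mol for the barrier in electronic energy above the minimum at the reactant end of the path at B3LYP-D3(BJ)/def2-TZVP//B3LYP-D3(BJ)/def2-SVP in the gas phase was 12.8 kcal/mol too high.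

I move to the geometry and take one bond at a time. For the bond on the C1 side, the optimised structures have C1-S4 measuring 1.84 Å at the reactant end of the path and C1-S4 measuring 2.47 Å at the transition state. The forecast of 2.32 Å for C1-S4 was 0.15 Å too short, which counts as a hit.

The other bond gets the same treatment. On the C3 side stand C3-S4 measuring 1.84 Å at the reactant end of the path and C3-S4 measuring 2.11 Å at the transition state. The forecast of 2.40 Å for C3-S4 was 0.29 Å too long. The guess that C3-S4 would be the longer of the two bonds did not hold.

Last comes the look of the transition state, and for that I need more than distances. By bond order is meant the Wiberg bond order in the IAO basis, by charge the IAO charge, at B3LYP-D3(BJ)/def2-SVP. I begin with the two bonds to sulfur, which show a bond order of 0.28 for C1-S4 at the transition state and a bond order of 0.48 for C3-S4. Then I go round the carbon chain, where I find a bond order of 1.45 for C1-C6, a bond order of 1.26 for C8-C3 and a bond order of 1.43 for C6-C8.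

I check the atoms too, each beside its own starting value. Sulfur goes from a charge of 1.92 e on S4 at the reactant end of the path to a charge of 1.53 e on S4 at the transition state. At one end of the chain I see a charge of -0.44 e on C1 at the reactant end of the path and then a charge of -0.30 e on C1 at the transition state. At the other end I see a charge of -0.45 e on C3 at the reactant end of the path and then a charge of -0.36 e on C3 at the transition state.

Now the path itself. The path runs in one stage. I put each bond on a scale from reactant to product. C1-S4 stands at 63% of its change in bond order at the transition state, and C3-S4 stands at 39% of its change in bond order. At the transition state, C3-S4 is less advanced than C1-S4. The two bonds are further out of step than the forecaster expected. On average the two breaking bonds stand at 51% of their change in bond order at the transition state. The blind forecast that the transition state would be central holds: the transition state is central. For steps of this kind the more reliable ωB97M-V/def2-TZVP puts the barrier about 10 kcal/mol higher than B3LYP-D3(BJ)/def2-TZVP does, which would make it about 35 kcal/mol for this step. For steps of this kind ωB97M-V/def2-TZVP puts the reaction energy about 6 kcal/mol higher than B3LYP-D3(BJ)/def2-TZVP does, which would make it about +15 kcal/mol for this step.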